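`CC(C)C/[CH:5]=[CH:9]/[CH2:1][SiH2:2]C>>CC(C)C[C@H:5]([SiH2:2]C)[CH:9]=[CH2:1]`

`C[SiH2:2][CH2:1]/[CH:9]=[CH:5]/c1ccc(F)cc1>>C[SiH2:2][C@H:5](c1ccc(F)cc1)[CH:9]=[CH2:1]`

Each of the two reactions drawn here, read from left to right, is a 1,3-silyl shift of an allylsilane.

What stays the same in both: a silicon atom, Si2, carrying a methyl group and two hydrogens, sits on the methylene carbon C1. C1 is joined to C9, and C9 is double-bonded to C5. C9 and C5 each carry one hydrogen. The reacting atoms are those four, Si2, C1, C9 and C5, with the same labels in the isobutyl member and the 4-fluorophenyl member. Silicon swaps one end of the three-carbon chain for the other: Si2-C5 forms and Si2-C1 breaks. In the same step C9-C5 drops to a single bond and C1-C9 rises to a double bond.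

The one group that is changed sits on C5, a reacting atom: the carbon that gains the bond to silicon. In the isobutyl member C5 carries an isobutyl group, bound through its methylene carbon, with the branch point on the next carbon. In the 4-fluorophenyl member C5 carries a benzene ring, bound directly through a ring carbon, with fluorine on the ring carbon opposite.

Products: in each, C5 is a stereocentre bearing hydrogen, the methylsilyl group, the changed group and a vinyl group made of C9 and the terminal methylene C1.

The barriers are given in electronic energy, all of them at B3LYP-D3(BJ)/def2-SVP; both media use one set of geometries, optimised in the gas phase; gaps of 1.0 kcal/mol or less are left uncalled; the two barriers have the same kind of zero: the reactant at its lowest located minimum.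

The isobutyl member's barrier stands at 50.3 kcal/mol and the 4-fluorophenyl member's at 47.9 kcal/mol in the gas phase, a gap of 2.4 kcal/mol with the 4-fluorophenyl member as the lower.

In a conductor-like polarizable continuum model of toluene, the isobutyl member has a barrier of 49.9 kcal/mol and the 4-fluorophenyl member one of 47.3 kcal/mol; the 4-fluorophenyl member's is the lower by 2.6 kcal/mol.

The isobutyl member's barrier moves by -0.4 kcal/mol from the gas phase to the conductor-like model of toluene, the 4-fluorophenyl member's by -0.6 kcal/mol; the gap, the 4-fluorophenyl member's barrier less the isobutyl member's, goes from -2.4 kcal/mol to -2.6 kcal/mol: a move of 0.2 kcal/mol.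

Over 245 counted pairs, made of 186 reactions of this class, by size, the median move is 0.6 kcal/mol for a barrier and 0.2 kcal/mol for a gap, and eight gaps of ten move by 0.5 kcal/mol or less; 158 of the pairs have a gap that is called in the gas phase: in the conductor-like model of toluene the order is kept in 154 of these, turned round in none and too close to call in 4; this pair is one of those counted.

Turning to a further pair of the class, carry the gap over from the gas phase to the conductor-like model of toluene unchanged and allow 0.5 kcal/mol, which covers eight cases of ten; a barrier by itself moves by 0.6 kcal/mol in the median, at least twice as far as a gap (0.2 kcal/mol); the 0.5 kcal/mol comes from the spread of the gaps' moves and says nothing of the error of the continuum model.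

For this pair the gap's move is 0.2 kcal/mol: within the 0.5 kcal/mol that covers eight cases of ten; the 4-fluorophenyl member has the lower barrier in the gas phase and in the conductor-like model of toluene alike: the order holds.

How often such an estimate holds was counted on some computed cases of the class; for further cases it may hold less often.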